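Start with the groups in `CC(C)[C:4](C)=[C:1]=O.FC(F)[CH:6]=[O:3]>>CC(C)[C@:4]1(C)[C:1](=O)[O:3][C@H:6]1C(F)F`. C4 carries a methyl group and an isopropyl group, and C6 carries one hydrogen and a difluoromethyl group. As drawn, from left to right, this step is a [2+2] cycloaddition of a ketene with a carbonyl compound to a beta-lactone.

Note to self on the left molecule, `C[C:4](=[C:1]=O)C(C)C`: this is the ketene, a chain of C4, C1 and an unlabelled oxygen, with a double bond on each side of C1. C1 has nothing attached beyond those two double bonds, and C4 has no hydrogen on it. The branching of the isopropyl group lies on the carbon right next to C4, so C4 has two alkyl groups and its double bond to C1.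

The right molecule, `[O:3]=[CH:6]C(F)F`, is an aldehyde. C6 is double-bonded to O3, and both fluorines sit on the carbon next to C6, one atom away from the reacting carbon.

Now the bonds. Two bonds form: C4-C6, carbon to carbon, and C1-O3, carbon to oxygen. C4-C1 drops to a single bond, and C6-O3 drops to a single bond. As drawn, nothing leaves: every atom of both molecules ends up in the one product. The unlabelled oxygen stays double-bonded to C1.

The product is `CC(C)[C@:4]1(C)[C:1](=O)[O:3][C@H:6]1C(F)F`. New in it is a four-membered ring of C4, C1, O3 and C6. C4 is now a ring carbon with its methyl and isopropyl groups, C1 a ring carbonyl carbon bonded to O3, and C6 a ring carbon with its hydrogen and difluoromethyl group. C4 and C6 are both drawn as stereocentres.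

In this class two molecules meet at the saddle point; level, geometries and harmonic frequencies: B3LYP-D3(BJ)/def2-SVP, gas phase; both barriers count from the separated molecules. Zero-point energy is what a molecule's vibrations keep at absolute zero; a barrier takes in its change from starting point to saddle point. In electronic energy 18.4 kcal/mol, with zero-point energy 19.6 kcal/mol: this reaction's correction comes to +1.2 kcal/mol. Over 380 counted reactions of the class: a median of +1.6 kcal/mol, +1.2 kcal/mol to +1.9 kcal/mol for four in five. Among these reactions a correction of +1.6 kcal/mol brought the electronic barrier to the one with zero-point energy, within a margin of 0.4 kcal/mol, in at least four cases in five. 18.4 kcal/mol plus 1.6 kcal/mol makes 20.0 kcal/mol; computed: 19.6 kcal/mol; the gap, 0.4 kcal/mol, lies inside the margin.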